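The bonds that have to be made and broken are named by the atom labels of the reaction as drawn: `COC(=O)c1cc[c:4](-[c:3]2[n:5][o:2][c:1](=O)[o:7]2)cn1>>COC(=O)c1cc[c:4]([N:5]=[C:3]=[O:7])cn1.O=[C:1]=[O:2]`. As drawn, from left to right, this step is a loss of carbon dioxide from a dioxazolone to an isocyanate (the Lossen type).

The reactant, `COC(=O)c1cc[c:4](-[c:3]2[n:5][o:2][c:1](=O)[o:7]2)cn1`, is a pyridine with two substituents: a methyl ester on the ring carbon next to the ring nitrogen, and a five-membered dioxazolone ring on the ring carbon opposite the one that bears the ester. Within the dioxazolone, C3 is attached to the pyridine at C4 and has N5 and O7 as its ring neighbours; N5 is joined to O2, O2 to C1, and C1 to O7. C1 also bears a carbonyl oxygen outside the ring, an atom without a label. The product side has two separate molecules. One is the isocyanate `COC(=O)c1cc[c:4]([N:5]=[C:3]=[O:7])cn1`, a pyridine ester in which N5 stands on C4 and a chain runs from N5 through C3 to O7. The other is carbon dioxide, `O=[C:1]=[O:2]`, built from C1, O2 and the unlabelled oxygen.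

C4-N5 is the new bond: C4 leaves its partner C3 and passes to N5. C4-C3 breaks, N5-O2 breaks and C1-O7 breaks. C3-O7 rises to a double bond, and O2-C1 rises to a double bond. C4 carries no hydrogen, and each of its two ring neighbours carries one; one of these neighbours links C4 to the ring nitrogen.

Only the level of the energy changes: the geometries are those of B3LYP-D3(BJ)/def2-SVP; the energies are electronic, in the gas phase; by reaction energy is meant the difference between the separate, relaxed molecules of the two sides. This step's reaction energy is -41.4 kcal/mol at M06-2X/def2-TZVP and -39.7 kcal/mol at ωB97M-V/def2-TZVP: a shift of +1.7 kcal/mol. Within the class, over 256 counted steps, the shift has a median of +1.6 kcal/mol, eight of ten from +1.4 kcal/mol to +1.9 kcal/mol; among those counted, this step lies inside that span. As to a further step of the class, add 1.6 kcal/mol to the value at M06-2X/def2-TZVP, and the result estimates its reaction energy at ωB97M-V/def2-TZVP, allowing 0.3 kcal/mol (how far the span above reaches from its median); that margin is on the change of level alone. This step by the rule: -41.4 kcal/mol plus 1.6 kcal/mol comes to -39.8 kcal/mol, where ωB97M-V/def2-TZVP gives -39.7 kcal/mol, 0.1 kcal/mol away, inside the margin.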